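Start with the groups right next to the metal, and keep this step in view: `COc1ccc2c(OC(C)C)c(C(=O)Nc3nn[nH]n3)sc2[c:4]1[Br:6].[Cu:2]<-1([N:5]2CCCC2=[O:3])<-[NH](C)CC[NH:1]1C>>[Cu:2]<-1([Br:6])([N:5]2C(=[O:3])CCC2)([c:4]2c3c(c(c(C(=O)Nc4n[nH]nn4)s3)OC(C)C)ccc2OC)<-[NH:1](C)CC[NH]1C`. At the start Cu2 carries dimethylethylenediamine and a deprotonated pyrrolidinone. The pyrrolidinone sits on copper through its ring nitrogen N5, and its carbonyl oxygen is O3. Arrows in the drawing mark ligands that give both electrons of the bond. The other partner is an aryl bromide, a benzene ring fused to a thiophene ring. C4 carries Br6, a methoxy group sits on the neighbouring ring carbon, and the thiophene ring carries an isopropoxy group and a tetrazolyl amide. The two molecules lie together as one complex at the start. The aryl halide is not yet bound to Cu2 at the start, and its approach is part of the climb. The drawing shows an oxidative addition of an aryl halide to a neutral copper complex. By the drawing, Cu2-C4 and Cu2-Br6 form while C4-Br6 breaks. The neural network potential OrbMol v2 yielded geometries and energies. All three points were treated as singlets.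

The forecaster was given the structures, the type of step, the method and a remark on the start, and no number. The forecaster reasoned that the metal started electron-rich, with neutral diamine nitrogens and the anionic amide nitrogen N5, which made it a capable but limited donor into the C4-Br6 antibonding orbital. It expected a high barrier and an uphill step, judging that copper resists giving up its filled shell and that the product was a crowded species. It also judged that the electron-rich ring worked against the step, and that the methoxy group and the sulfur-bearing fusion carbon flanking C4 hindered the approach of the metal. It allowed that the neighbouring oxygen and sulfur withdraw inductively and give the new Cu2-C4 bond some support. It reasoned that the amine hydrogens of the diamine could hydrogen-bond to departing Br6 or to O3, for modest relief. It expected that losing the contacts of the starting minimum, including those around the acidic amide and tetrazole region, would raise the apparent cost. Finally, it pictured a late saddle point with a triangle of Cu2, C4 and Br6, and a product in a shallow well.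

Now the calculation, energies first. OrbMol v2 was fitted to ωB97M-V/def2-TZVPD; a small network taught at that level on similar steps corrected the electronic energies. The electronic energies hold no zero-point energy. Values are gas-phase electronic energy, measured from the starting form, except where stated. The climb comes to an activation barrier of 16.4 kcal/mol in electronic energy. One arrangement and conformer of the partners was followed, and a lower one is not ruled out. The end lies 6.3 kcal/mol above the start in electronic energy. From the end, the step faces a barrier of 10.1 kcal/mol in electronic energy for the way back. Alongside these stands a free energy barrier of 15.6 kcal/mol at 298 K and one atmosphere (Grimme's treatment of low modes). Thermal terms stem from the uncorrected potential. In free energy at 298 K, the end minus the start is 6.0 kcal/mol.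

Scorecard time on the energies. The guess for the barrier in electronic energy, 29.0 kcal/mol, turned out 12.6 kcal/mol too high. On the end minus the start in electronic energy the forecaster said 13.0 kcal/mol, which is 6.7 kcal/mol too high.

Now the geometry. How far along is the breaking bond? C4-Br6 comes to 2.19 Å in the transition structure, against 1.88 Å before the step and 2.83 Å after the step. The guess for C4-Br6 in the transition structure, 2.25 Å, proved 0.06 Å too long. And the incoming carbon? Cu2-C4 is 2.09 Å in the transition state and 1.91 Å after the step. The guess for Cu2-C4 in the transition state, 2.02 Å, ended up 0.07 Å too short. What about the bromine on copper? Cu2-Br6 is 2.39 Å in the transition structure and 2.32 Å after the step. The rest of the copper shell goes in the notes too. Cu2-N5 is 1.98 Å at the saddle and 1.91 Å after the step. The angle C4-Cu2-Br6 passes from 58° at the saddle point to 84° after the step. At the transition state the angle N5-Cu2-C4 is 98°, after the step 86°. Last item: H1 sits on a diamine nitrogen, and O3 belongs to the pyrrolidinone. The contact H1···O3 moves from 1.9 Å before the step to 1.8 Å at the saddle point and to 1.7 Å after the step.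

At the end of this step one nitrogen of the chelating ligand is held only loosely by copper.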